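`[CuH:5]<-1(<-[CH2:1]=[CH:4]1CNC(=S)NCCn1nnc2c1nc([nH]c2=O)SCCC)<-[C:3]1N(C=CN1c1c(cc(cc1C)C)C)c1c(cc(C)cc1C)C`

Three groups sit on the copper atom Cu5: the hydride H5, the carbene carbon C3, and the alkene C1-C4, held side-on through both of its carbons. The step under study is `[CuH:5]<-1(<-[CH2:1]=[CH:4]1CNC(=S)NCCn1nnc2c1nc([nH]c2=O)SCCC)<-[C:3]1N(C=CN1c1c(cc(cc1C)C)C)c1c(cc(C)cc1C)C>>[Cu:5]([C@@H:4](CNC(NCCn1nnc2c([nH]c(nc12)SCCC)=O)=S)[CH3:1])<-[C:3]1N(c2c(C)cc(cc2C)C)C=CN1c1c(cc(C)cc1C)C`. At the start Cu5 bears a dimesityl imidazolylidene carbene. Each nitrogen of its imidazole ring bears a mesityl group, a benzene ring with three methyl groups. In the alkene, C1 is the terminal methylene carbon and C4 is the carbon that carries the side chain. That chain contains a thiourea group and ends in a fused, nitrogen-containing ring system with a propylsulfanyl group attached. The sulfur of the thiourea has no bond to copper in either drawing. In kind, the step is an insertion of an alkene into a copper-hydrogen bond that leaves copper on the inner carbon. In the drawing C1-H5 forms while Cu5-H5 and Cu5-C1 break. In the end structure, Cu5 holds the carbene carbon C3 and the alkyl carbon C4, while C1 has become a methyl carbon that carries the former H5. The side chain and the mesityl groups appear in the same form on both sides of the step. The structures and energies rest on the neural network potential OrbMol v2; OrbMol v2 imitates ωB97M-V/def2-TZVPD, and a small network trained at this level on similar steps corrected both geometries and energies.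

Which alkene carbon takes the copper? The direction of addition was fixed by the drawing and not chosen by the calculation, and the direction that puts Cu5 on C1 is not covered here. Could the thiourea or the fused ring system react in place of the alkene? No other reactive group of the molecule was tested. Which spin state do the three points carry? All three points were treated with paired spins, as a singlet.

What happens to the hydride on the way to the saddle point? Cu5-H5 runs from 1.57 Å in the first minimum to 1.60 Å in the transition structure, and at the transition state C1-H5 measures 1.58 Å. How does the alkene hold change along the same path? Cu5-C1 is 2.04 Å in the first minimum and 2.01 Å in the transition state. C4-C1 is 1.38 Å in the first minimum and 1.45 Å in the transition structure. Does the carbene stay on the metal? At the saddle point Cu5-C3 reads 1.90 Å. What can be said of the geometry in the second minimum? Bond lengths at the end are not given, as too few were checked.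

What energy does the step require? Barriers are counted from the first minimum, as gas-phase electronic energy. The path crosses a saddle point 16.1 kcal/mol above the start. One starting conformer stands behind the barrier. What energy does the step release? The second minimum sits 18.3 kcal/mol below the first, and the saddle point then stands at 34.4 kcal/mol for the reverse step. Zero-point energy is left out of the electronic energies, while a hydrogen moves in this step. Only this one step of the cycle was calculated.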